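`[H]/N=[C:6]([CH:3]=O)/[CH:9]=[N:7]/N`

The groups on the reacting atoms can be read straight from the drawing. C6 bears an imine nitrogen with its hydrogen and a formyl group whose carbon is C3. Its third neighbour is C9, which is joined by a double bond to N7, and N7 carries an amino group. The reaction as drawn is `[H]/N=[C:6]([CH:3]=O)/[CH:9]=[N:7]/N>>N=[C:6]=[CH:9][N:7](N)[CH:3]=O`. C3-N7 forms and C6-C3 breaks, so the formyl group passes from C6 to N7. C9-N7 drops to a single bond, and C6-C9 rises to a double bond. In the product N7 carries both the formyl group and the amino group. At the transition state the reacting atoms C3, C6, C9 and N7 form a ring of four atoms.

The forecaster reasoned that the lone pair of N7 and the adjacent amino group would make N7 a competent nucleophile toward the electrophilic aldehyde carbon C3. It expected C3-N7 to start forming well before C6-C3 would give way. The path should then run in two stages: a nucleophilic addition and then a fragmentation. The forecaster judged that the cumulated product would lie above the conjugated reactant, so the step should be uphill. That uphill character should place the transition state late. The forecaster reasoned that the four-membered geometry, the lost conjugation and the uphill character would all add to the barrier.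

Energies are given in electronic energy at B3LYP-D3(BJ)/def2-SVP in the gas phase, unless something else is named, and a barrier is counted from the minimum at the reactant end of the path. Likewise, bond orders are Wiberg bond orders in the IAO basis. In the calculation, the atoms to watch are C3, N7 and C6: at 1% of the stretch of the path in which the bonds change the electronic energy at B3LYP-D3(BJ)/def2-SVP in the gas phase is 16.1 kcal/mol above the minimum at the reactant end of the path, with C3-N7 at 2.32 Å (bond order 0.07), C6-C3 at 1.54 Å (0.91).

Where does the transition state lie? The transition state lies at 70% of the stretch of the path in which the bonds change. The blind forecast that the transition state would be late holds: judged by how far the bond changes have come, the transition state is late. The climb comes out as a barrier of 58.1 kcal/mol in electronic energy above the minimum at the reactant end of the path at B3LYP-D3(BJ)/def2-SVP in the gas phase. Its counterpart is a barrier of 60.3 kcal/mol in electronic energy above the minimum at the reactant end of the path at ωB97M-V/def2-TZVP//B3LYP-D3(BJ)/def2-SVP in the gas phase. On the height of this saddle point, the blind forecast of 40.0 kcal/mol for the barrier in electronic energy above the minimum at the reactant end of the path at B3LYP-D3(BJ)/def2-SVP in the gas phase was 18.1 kcal/mol too low.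

C3-N7 reaches half of its change at 60% of the stretch of the path in which the bonds change, and C6-C3 reaches half of its change at 69% of that stretch. As for the sequence of these two bonds, the blind forecast that C3-N7 would change before C6-C3 along the path has the numbers leaning in its favour: they put C3-N7 ahead, though not by enough on every measure for a firm call. The forecast that the path would run in two stages does not hold: the path runs in one stage.

Beyond the saddle point the eye returns to C3-N7 and C6-C3: at 76% of the stretch of the path in which the bonds change the electronic energy at B3LYP-D3(BJ)/def2-SVP in the gas phase is 56.0 kcal/mol above the minimum at the reactant end of the path, with C3-N7 at 1.51 Å (bond order 0.89), C6-C3 at 2.04 Å (0.31). At 76% of that stretch the path is not yet at its end: the energy there lies 41.7 kcal/mol above the minimum at the product end of the path. The calculation closes with a reaction energy in electronic energy between the minima at the two ends of the path at B3LYP-D3(BJ)/def2-SVP in the gas phase that comes to 14.3 kcal/mol.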